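Bonds to make and to change, labels as in `C/[CH:6]=[CH:1]/CCC/[CH:2]=[C:5](\C(F)(F)F)[CH:4]=[CH2:3]>>C[C@@H:6]1[CH2:3][CH:4]=[C:5](C(F)(F)F)[C@H:2]2CCC[C@H:1]21`: C3-C6 and C2-C1 on the making side, then C4-C5, C3-C4, C5-C2 and C6-C1 among the bonds already there. As drawn, from left to right, this step is an intramolecular Diels-Alder reaction.

The reactant is one open chain with three double bonds. At one end sits C3, a methylene end, double-bonded to C4, which carries one hydrogen and is joined to C5. C5 has no hydrogen: it bears the trifluoromethyl group and is double-bonded to C2. That makes C3, C4, C5 and C2 the diene, with the trifluoromethyl group on one of its inner carbons. C2 carries one hydrogen and the tether, three methylene groups long, which ends at C1. C1 carries one hydrogen and is double-bonded to C6, and C6 carries one hydrogen and the methyl group. As drawn, the methyl group and the tether stand on opposite sides of C6-C1, and the tether stands on the same side of C5-C2 as the trifluoromethyl group.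

The diene end C3 meets the methyl-bearing C6, and C3-C6 forms. At the other end of the diene, C2-C1 forms between the two carbons that carry the tether. C4-C5 rises to a double bond. C3-C4, C5-C2 and C6-C1 each drop to a single bond. Two bonds form and none breaks.

The product has a new six-membered ring of C1, C2, C5, C4, C3 and C6, with its one double bond at C4-C5. The new bond C2-C1 also closes a five-membered ring through the tether, and the two rings share that bond. C3 is now a ring methylene group, C5 an alkene carbon bearing the trifluoromethyl group, and C6, C2 and C1 are stereocentres, each with one hydrogen and a configuration as drawn.

Both barriers count from the reactant at its lowest located minimum, at B3LYP-D3(BJ)/def2-SVP, with geometries and harmonic frequencies of that level, as an ideal gas at 298.15 K and 1 atm; in this class one molecule passes through the saddle point. The Gibbs free energy of activation is the electronic barrier plus the changes in zero-point energy and thermal enthalpy, plus the entropy term, which is minus the temperature times the change in entropy. In electronic energy 21.4 kcal/mol, in free energy 24.7 kcal/mol: this reaction's correction comes to +3.3 kcal/mol. One molecule keeps its translation and nearly all its rotation: the entropy term alone comes to +3.7 kcal/mol. 338 reactions of the class are counted: their median correction is +4.1 kcal/mol, and four of five run from +2.8 kcal/mol to +5.1 kcal/mol; here it lies inside that range. What to try on a further reaction of the class: add 4.1 kcal/mol, allow a margin of 1.3 kcal/mol; at least four cases in five stayed inside that. For this reaction the sum is 25.5 kcal/mol, the computed barrier 24.7 kcal/mol: a gap of 0.8 kcal/mol, inside the margin.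

How often such an estimate holds was counted on some computed cases of the class; for further cases it may hold less often.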